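How does this step go, bond by bond: `COC(=O)[C:5](C#N)=[N+:2]=[N-:1].C[C:8](C1CC1)=[S:4]>>COC(=O)[C@:5]1(C#N)[N:2]=[N:1][C@:8](C)(C2CC2)[S:4]1`?

Start with the bonds. Two have to form, C5-S4 and N1-C8. On the way, C5-N2 drops to a single bond, and S4-C8 drops to a single bond. The ring that closes holds C5, N2, N1, C8 and S4.

The step drawn here, read from left to right, is a 1,3-dipolar cycloaddition of a diazo compound to a thiocarbonyl group.

Partner A is `COC(=O)[C:5](C#N)=[N+:2]=[N-:1]`, which bears N1, N2 and C5, and partner B is `C[C:8](=[S:4])C1CC1`, which bears S4 and C8. Now look at what sits on the reacting atoms. C5 carries the ester group and the cyano group, and C8 carries a methyl group and a cyclopropyl ring. As drawn, N2 has a formal positive charge and N1, at the end of the chain, a formal negative one. That leaves several open questions. Do the two new bonds grow at once, or does one form ahead of the other? Which partner gives electrons to which? What does it cost to bend each molecule into shape, and how high is the climb?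

Take the geometry of the saddle point. The optimised structure has C5-S4 at 2.41 Å and N1-C8 at 2.06 Å at the transition state. The path runs on to C5-S4 measuring 1.84 Å at the product end of the path and N1-C8 measuring 1.47 Å.

How far has each bond come? To compare them, note that bond orders are Wiberg bond orders in the IAO basis and charges are IAO charges, at B3LYP-D3(BJ)/def2-SVP. C5-S4 has covered 38% of the way to its product bond order at the transition state, and N1-C8 has covered 41% of the way to its product bond order. At the transition state, N1-C8 and C5-S4 are about equally far along, and along the path N1-C8 and C5-S4 change together. The path runs in one stage, and the saddle point has a synchronicity of 0.96 at the transition state. Of the bonds already drawn in the partners, the same structure holds C5-N2 with a bond order of 1.19 at the transition state, S4-C8 with a bond order of 1.39 and N2-N1 with a bond order of 2.25.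

Where between reactant and product does this structure lie? The two forming bonds have made 39% of their change in bond order on average, and the saddle point is early.

Next, the electrons. Compare the filled and empty frontier orbitals of the two molecules in both directions. The gap from the HOMO of partner B to the LUMO of partner A at B3LYP-D3(BJ)/def2-SVP, 2.9 eV, is smaller than the gap from the HOMO of partner A to the LUMO of partner B at B3LYP-D3(BJ)/def2-SVP, 5.7 eV.

Now for the energies. Here the level is ωB97M-V/def2-TZVP//B3LYP-D3(BJ)/def2-SVP in the gas phase, energies are told in enthalpy and a barrier is measured from the complex of the two partners, save where something else is named. Bending each partner into its saddle-point shape has a price. The electronic distortion energy of partner B at B3LYP-D3(BJ)/def2-SVP in the gas phase, 8.2 kcal/mol, is smaller than that of partner A, 23.6 kcal/mol. Against that stands an electronic interaction energy of -22.1 kcal/mol between the two distorted partners at the transition state at B3LYP-D3(BJ)/def2-SVP in the gas phase.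

How high is the climb, then? The calculation gives a barrier of 19.5 kcal/mol in enthalpy above the complex of the two partners at ωB97M-V/def2-TZVP//B3LYP-D3(BJ)/def2-SVP in the gas phase.

And where does the step end? Once the ring has closed, the path arrives at a -13.5 kcal/mol reaction energy in enthalpy between the minima at the two ends of the path at ωB97M-V/def2-TZVP//B3LYP-D3(BJ)/def2-SVP in the gas phase.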